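`COC[C:7](=[O:5])/[CH:3]=[C:9](/C)[O:1][C:8](C)=O`

I begin with the bonds. O5-C8 has to form and O1-C8 has to break, and I read both off the step as drawn: `COC[C:7](=[O:5])/[CH:3]=[C:9](/C)[O:1][C:8](C)=O>>COC/[C:7]([O:5][C:8](C)=O)=[CH:3]/[C:9](C)=[O:1]`. C8 is the carbonyl carbon of the acetyl group. It starts on O1 and ends on O5. O1 sits on C9, which also carries a methyl group. O5 is the carbonyl oxygen on C7, which also carries the methoxymethyl chain. C3 stands between C9 and C7 and bears one hydrogen. So the chain O1, C9, C3, C7, O5 has five atoms, and the acetyl group travels from one end to the other. C7-C3 rises to a double bond. C9-O1 rises to a double bond. O5-C7 drops to a single bond. C3-C9 drops to a single bond.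

The step drawn here, read from left to right, is a 1,5-shift of an acyl group between the two oxygens of an enol ester of a 1,3-dicarbonyl compound.

Now the open questions. How high is the climb to the saddle point? From which point do I count it? What happens to the number when I keep the geometries and swap the level? What happens when a continuum surrounds the molecule? Where does the step end?

I need a convention before any energy. Energies are given in electronic energy at ωB97M-V/def2-TZVP//B3LYP-D3(BJ)/def2-SVP in the gas phase, unless something else is named, and a barrier is counted from the reactant at its lowest located minimum. I take the height now. The calculation gives a 15.0 kcal/mol barrier in electronic energy above the reactant at its lowest located minimum at ωB97M-V/def2-TZVP//B3LYP-D3(BJ)/def2-SVP in the gas phase.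

Next, the zero. The reactant at its lowest located minimum is one starting point. The minimum at the reactant end of the path is a starting point of its own. Counted from there, the saddle point carries a 15.0 kcal/mol barrier in electronic energy above the minimum at the reactant end of the path at ωB97M-V/def2-TZVP//B3LYP-D3(BJ)/def2-SVP in the gas phase.

Now the level. I hold the structures fixed and change only the way the energy is worked out at them. With the saddle point and the minima on both sides kept as optimised at B3LYP-D3(BJ)/def2-SVP, the barrier in electronic energy above the reactant at its lowest located minimum in the gas phase comes to 13.3 kcal/mol at B3LYP-D3(BJ)/def2-SVP, 13.1 kcal/mol at PBE0-D3(BJ)/def2-SVP, 15.2 kcal/mol at ωB97X-D/6-311+G(d,p), 15.5 kcal/mol at ωB97X-D/def2-TZVP and 15.0 kcal/mol at ωB97M-V/def2-TZVP. I want each shift on its own, measured from the level that made the geometries. Going from B3LYP-D3(BJ)/def2-SVP to PBE0-D3(BJ)/def2-SVP//B3LYP-D3(BJ)/def2-SVP, in electronic energy in the gas phase, moves the barrier, counted from the reactant at its lowest located minimum, by 0.2 kcal/mol, which counts as about the same. On to the next one. Going from B3LYP-D3(BJ)/def2-SVP to ωB97X-D/6-311+G(d,p)//B3LYP-D3(BJ)/def2-SVP, in electronic energy in the gas phase, raises the barrier, counted from the reactant at its lowest located minimum, by 2.0 kcal/mol. The third comparison keeps that functional and swaps the basis set. Going from B3LYP-D3(BJ)/def2-SVP to ωB97X-D/def2-TZVP//B3LYP-D3(BJ)/def2-SVP, in electronic energy in the gas phase, raises the barrier, counted from the reactant at its lowest located minimum, by 2.2 kcal/mol.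

Last, the medium, with the level held at the one that made the geometries. I begin with one solvent. Going from the gas phase to a conductor-like polarizable continuum model of acetonitrile at B3LYP-D3(BJ)/def2-SVP, in electronic energy, moves the barrier, counted from the reactant at its lowest located minimum, by 0.0 kcal/mol, which counts as about the same. Its second model comes next. Going from the gas phase to the SMD (solvation model based on density) continuum model of acetonitrile at B3LYP-D3(BJ)/def2-SVP, in electronic energy, moves the barrier, counted from the reactant at its lowest located minimum, by 0.6 kcal/mol, which counts as about the same. Then the other solvent. Going from the gas phase to a conductor-like polarizable continuum model of toluene at B3LYP-D3(BJ)/def2-SVP, in electronic energy, moves the barrier, counted from the reactant at its lowest located minimum, by 0.0 kcal/mol, which counts as about the same. I finish with its second model: going from the gas phase to the SMD (solvation model based on density) continuum model of toluene at B3LYP-D3(BJ)/def2-SVP, in electronic energy, moves the barrier, counted from the reactant at its lowest located minimum, by 0.6 kcal/mol, which counts as about the same.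

Where does the step lead? The step has a 1.1 kcal/mol reaction energy in electronic energy between the minima at the two ends of the path at B3LYP-D3(BJ)/def2-SVP in the gas phase. It also has a 0.7 kcal/mol reaction energy in electronic energy between the minima at the two ends of the path at ωB97M-V/def2-TZVP//B3LYP-D3(BJ)/def2-SVP in the gas phase.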